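`O=c1o[cH:4][c:5](C(F)(F)F)[cH:3][cH:2]1.CC(C)(C)[C:1]#[CH:7]`

What does exchanging the tert-butyl group on C1 of the alkyne for a dimethoxyboryl group do to the barrier and the transition state of this cycloaddition?

The tert-butyl member, as drawn, is `O=c1o[cH:4][c:5](C(F)(F)F)[cH:3][cH:2]1.CC(C)(C)[C:1]#[CH:7]>>CC(C)(C)[C:1]1=[CH:7][C@H:2]2C(=O)O[C@@H:4]1[C:5](C(F)(F)F)=[CH:3]2`. The dimethoxyboryl member differs only in its alkyne, `[CH:7]#[C:1]B(OC)OC`. Two bonds form, C2-C7 and C4-C1. C7 carries hydrogen. C1 carries the group that varies, which therefore stands on an atom that gains a bond. On the ring, C4 is bonded to the ring oxygen and to C5, and C5 bears the trifluoromethyl group. C2 stands next to the carbonyl carbon.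

The forecaster reasoned that the tert-butyl group would be pushed toward the trifluoromethyl group and the ring oxygen as C1 came up to C4. That would raise the barrier of the tert-butyl member. The dimethoxyboryl group should cost little in this respect. The forecaster argued that the empty orbital on boron would lower the unoccupied orbital of the alkyne and would stabilise charge building on C1. Even with the two methoxy groups partly filling that orbital, the boryl alkyne should stay the more responsive one. The forecaster concluded that the dimethoxyboryl member should have the lower barrier, and it judged the gap by taking both effects together.

What follows is electronic energy at ωB97M-V/def2-TZVP on geometries from B3LYP-D3(BJ)/def2-SVP in the gas phase wherever nothing else is named, with each barrier counted from the separated molecules. Concerning the ranking of the two members, the blind forecast that the dimethoxyboryl member would have the lower barrier holds: the barrier in electronic energy above the separated molecules at ωB97M-V/def2-TZVP//B3LYP-D3(BJ)/def2-SVP in the gas phase for the tert-butyl member, 22.6 kcal/mol, is higher than that for the dimethoxyboryl member, 19.8 kcal/mol. The blind forecast of 3.0 kcal/mol for the gap by which the dimethoxyboryl member would lie below the other, both barriers taken in electronic energy above the separated molecules at ωB97M-V/def2-TZVP//B3LYP-D3(BJ)/def2-SVP in the gas phase, came out 0.2 kcal/mol too large, which counts as a hit. Going from tert-butyl to dimethoxyboryl on C1, the barrier in electronic energy above the separated molecules at ωB97M-V/def2-TZVP//B3LYP-D3(BJ)/def2-SVP in the gas phase of the dimethoxyboryl member lies 2.8 kcal/mol below that of the tert-butyl member. For comparison, the barrier in electronic energy above the separated molecules at B3LYP-D3(BJ)/def2-SVP in the gas phase for the tert-butyl member, 17.6 kcal/mol, is higher than that for the dimethoxyboryl member, 14.3 kcal/mol.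

Now the two transition states. By bond order is meant the Wiberg bond order in the IAO basis, at B3LYP-D3(BJ)/def2-SVP. The varied group sits on C1. The bond to ask about next is C4-C1, and here the two members are about the same in the C4-C1 distance and the share of its change in bond order that C4-C1 has made, all at the transition state. Then comes C2-C7, the bond made by the alkyne carbon that carries hydrogen. In length, C2-C7 at the transition state of the tert-butyl member, 2.25 Å, is longer than that bond at the transition state of the dimethoxyboryl member, 2.07 Å. In bond order, the share of its change in bond order that C2-C7 has made at the transition state of the dimethoxyboryl member, 43%, is larger than that at the transition state of the tert-butyl member, 32%.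

Each member can also be read on its own. In the tert-butyl member, C2-C7 at the transition state of the tert-butyl member, 2.25 Å, and C4-C1, 2.25 Å, are about the same, and at the transition state of the tert-butyl member, C4-C1 and C2-C7 are about equally far along. In the dimethoxyboryl member, C2-C7 at the transition state of the dimethoxyboryl member, 2.07 Å, is shorter than C4-C1, 2.27 Å. On the position along the path, the transition state is early in both members. At the end of the step, with the bicyclic lactone formed, the reaction energy in electronic energy between the separate, relaxed molecules of the two sides at ωB97M-V/def2-TZVP//B3LYP-D3(BJ)/def2-SVP in the gas phase for the dimethoxyboryl member, -36.5 kcal/mol, is higher than that for the tert-butyl member, -41.4 kcal/mol.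

Which distance at the transition state goes with the barrier in this pair?

In this pair the lower barrier in electronic energy above the separated molecules at ωB97M-V/def2-TZVP//B3LYP-D3(BJ)/def2-SVP in the gas phase goes with the shorter C2-C7 distance at the transition state.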